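`C[C@:9]1(c2cc(F)cc(F)c2)[CH2:6][C:1](=O)[O:4]1`

On C9 sit a methyl group and a difluorinated aryl ring, and the same carbon is bonded to the ring oxygen O4. Beside it lies C6, a methylene carbon that joins C9 to the carbonyl carbon C1, and C1 is bonded to O4. The reactant `C[C@:9]1(c2cc(F)cc(F)c2)[CH2:6][C:1](=O)[O:4]1` is drawn as a four-membered ring holding an ester group.

Which bonds are involved? C6-C9 and O4-C1 break. C9-O4 rises to a double bond, and C6-C1 rises to a double bond. The two fragments are the ketone `CC(=O)c1cc(F)cc(F)c1` and the ketene `C=C=O`.

What should these groups do to the two breaking bonds? The forecaster reasoned that C9 would take on cationic character as C6-C9 stretched. The aryl ring, the methyl group and the oxygen lone pair were thought to support that charge. Negative charge on C6 should spread into the neighbouring carbonyl group as in an enolate. The forecaster pictured a push-pull polarization across the ring. The fluorines were thought to withdraw some density and leave this ordering in place. C6-C9 was therefore expected to give way first, and O4-C1 was expected to break only once the ring had opened.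

What shape should the path then have? An uphill and uneven fragmentation should have a late transition state, displaced toward the products. The forecaster inferred that the path would run in two stages through a single saddle. The forecaster argued that a partly charge-separated ring opening would fix the height of the barrier.

Where do the ring atoms stand on the climb? Unless something else is named, an energy here is an electronic energy at B3LYP-D3(BJ)/def2-SVP in the gas phase, and a barrier is counted from the minimum at the reactant end of the path. By bond order is meant the Wiberg bond order in the IAO basis. On the two breaking ring bonds, the calculation finds that at 25% of the stretch of the path in which the bonds change the electronic energy at B3LYP-D3(BJ)/def2-SVP in the gas phase is 33.6 kcal/mol above the minimum at the reactant end of the path, with C6-C9 at 1.97 Å (bond order 0.75), O4-C1 at 1.42 Å (0.90).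

Where is the top of the pass, and how high is it? The transition state comes at 59% of the stretch of the path in which the bonds change. The climb to it amounts to a 48.2 kcal/mol barrier in electronic energy above the minimum at the reactant end of the path at B3LYP-D3(BJ)/def2-SVP in the gas phase. Beside it stands a 55.0 kcal/mol barrier in electronic energy above the minimum at the reactant end of the path at ωB97M-V/def2-TZVP//B3LYP-D3(BJ)/def2-SVP in the gas phase. On the height of the pass, the blind forecast of 47.0 kcal/mol for the barrier in electronic energy above the minimum at the reactant end of the path at B3LYP-D3(BJ)/def2-SVP in the gas phase came out 1.2 kcal/mol too low, which counts as a hit. The blind forecast that the transition state would be late does not hold: judged by how far the bond changes have come, the transition state is central.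

What does the ring look like beyond the summit? The same two bonds are the ones to watch. In the calculation, at 74% of the stretch of the path in which the bonds change the electronic energy at B3LYP-D3(BJ)/def2-SVP in the gas phase is 44.8 kcal/mol above the minimum at the reactant end of the path, with C6-C9 at 2.54 Å (bond order 0.11), O4-C1 at 1.83 Å (0.33).

Do the two ring bonds change in one sweep or one after the other? C6-C9 reaches half of its change at 45% of the stretch of the path in which the bonds change. For the other bond, O4-C1 reaches half of its change at 62% of that stretch. At the transition state, C6-C9 is further along than O4-C1. The blind forecast that the path would run in two stages does not hold: along the path the bonds change in one stage. As for the sequence, the forecast that C6-C9 would change before O4-C1 along the path has the numbers leaning in its favour: they put C6-C9 ahead, though not by enough on every measure for a firm call.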